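Question: for the four-membered ring closure `O[CH:7]=[O:8].N[C:3]#[C:5]O>>N[C:3]1=[C:5](O)[O:8][CH:7]1O`, how high is the barrier, how long are the two forming bonds at the transition state, and where on the path does the saddle point lie?

The forecaster reasoned that a thermal ring closure of this kind could not make both new bonds evenly. It expected a polarized transition state with one bond running ahead of the other. The forecaster argued that the carbonyl carbon C7 would be the site open to attack. It reasoned that the hydroxy group on C5 would push electron density toward C3, so that C3 would be the attacking end. Positive character was expected to gather on C5, where the neighbouring hydroxy oxygen would steady it, and negative character was expected to collect on O8. The forecaster thought that O8 would swing toward C5 only afterwards. From this it expected C3-C7 to be the shorter of the two contacts at the saddle point. On the energy, the forecaster held that the small ring, the loss of two pi bonds and the separation of charge with no surrounding medium would all cost energy. It expected the groups on both alkyne carbons to bring that cost down. The forecaster judged that two bonds only partly made, one trailing the other, should place the saddle point centrally.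

Now the structures themselves. To name the molecules, partner A is `[O:8]=[CH:7]O`, which bears C7 and O8, and partner B is `N[C:3]#[C:5]O`, which bears C3 and C5. As drawn, C3-C7 forms and C5-O8 forms, and the four reacting atoms close a ring. In the drawn product C7-O8 drops to a single bond and C3-C5 drops to a double bond.

The geometry comes first. The calculation gives C3-C7 at 1.69 Å and C5-O8 at 2.26 Å at the transition state. At the far end it gives C3-C7 at 1.52 Å at the product end of the path and C5-O8 at 1.36 Å. A word on the measures of bonding: the charges are IAO charges and the bond orders are of Wiberg's kind, in the IAO basis, at B3LYP-D3(BJ)/def2-SVP. By these measures the bond order of C5-O8 at the transition state, 0.15, is smaller than that of C3-C7, 0.64. On the course of events, along the path C5-O8 lags behind C3-C7, and the path has a single stage. As for the flow of charge, partner B has given up 0.41 e of charge at the transition state. At the oxygen end the calculation finds O8 with a charge of -0.43 e at the reactant end of the path and O8 with a charge of -0.66 e at the transition state. The averaged measure of position is that the two forming bonds have made 40% of their change in bond order on average.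

The energy is next, and its convention is this: what follows is electronic energy at ωB97M-V/def2-TZVP on geometries from B3LYP-D3(BJ)/def2-SVP in the gas phase wherever nothing else is named, with each barrier counted from the separated molecules. The calculation gives a barrier of 39.8 kcal/mol in electronic energy above the separated molecules at ωB97M-V/def2-TZVP//B3LYP-D3(BJ)/def2-SVP in the gas phase. Splitting the climb between the molecules, the electronic distortion energy of partner B at B3LYP-D3(BJ)/def2-SVP in the gas phase, 15.2 kcal/mol, is smaller than that of partner A, 24.7 kcal/mol. Against this cost the calculation sets an electronic interaction energy of -3.8 kcal/mol between the two distorted partners at the transition state at B3LYP-D3(BJ)/def2-SVP in the gas phase.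

The verdicts follow, item by item. On the carbon-carbon contact: the blind forecast of 2.05 Å for C3-C7 at the transition state came out 0.36 Å too long. On the carbon-oxygen contact: the forecast of 2.30 Å for C5-O8 came out 0.04 Å too long, which counts as a hit. On the place of the saddle point: the blind forecast that the transition state would be central holds: the saddle point is central. On the height of the climb: the blind forecast of 28.0 kcal/mol for the barrier in electronic energy above the separated molecules at ωB97M-V/def2-TZVP//B3LYP-D3(BJ)/def2-SVP in the gas phase came out 11.8 kcal/mol too low.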